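`[CoH:5]<-1(<-[C-]#[O+])(<-[C-]#[O+])(<-[P:1](C)(C)C)<-[CH:3](CN2C(=O)N(Cc3ccccc3)S(c3c2csc3)(=O)=O)=[CH2:4]1`

Our organic partner is an alkene, C3-C4, held side-on on Co5, and C3 carries a methylene tied to a thiophene-fused cyclic sulfonylurea with a benzyl group. We put the whole step on the board: `[CoH:5]<-1(<-[C-]#[O+])(<-[C-]#[O+])(<-[P:1](C)(C)C)<-[CH:3](CN2C(=O)N(Cc3ccccc3)S(c3c2csc3)(=O)=O)=[CH2:4]1>>[Co:5]([C@H:3](CN1c2c(csc2)S(=O)(N(C1=O)Cc1ccccc1)=O)[CH3:4])(<-[P:1](C)(C)C)(<-[C-]#[O+])<-[C-]#[O+]`. An arrow marks a ligand atom that lends electrons to the metal, and arrows from neighbouring carbons stand together for one side-on hold. In the starting complex Co5 bears trimethylphosphine and two carbon monoxide ligands, and we also find H5 on Co5 as the hydride. As drawn, the step is an insertion of an alkene into a cobalt-hydrogen bond that gives the branched alkyl. On Co5, P1 starts beside H5, and at the end it still stands beside H5. Behind geometries and energies stands a neural network potential named OrbMol v2; OrbMol v2 imitates ωB97M-V/def2-TZVPD, and a small network taught at that level on like steps corrected geometries and energies alike. C4-H5 forms while Co5-H5 and Co5-C4 turn into an agostic contact.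

The forecaster had the drawing, the kind of step, the method and a note on the starting form, but no number. The forecaster reasoned that the alkene had to turn about its axis to bring C4 toward H5, and it judged that this turn cost some energy, as the electron-rich metal lost part of its back-donation. It expected the phosphine beside H5 to add only some crowding, since that ligand is compact and the hydride moves easily. It reasoned that C3, staying on the metal, brought the side chain next to the phosphine and the carbonyls, and it judged that this lifted the saddle point slightly through strain, with little electronic effect. For the product it expected an electron-poor alkyl complex with a weak agostic contact from the new methyl group, and it judged that the bonds gained roughly offset those lost, leaving the step slightly uphill. It pictured the saddle point as early to central and agostic in character, with H5 still near cobalt and the new bond to C4 still long.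

Counting starts at the first minimum, in gas-phase electronic energy. Now we climb the profile and cross a 12.6 kcal/mol barrier. The barrier comes from one starting conformer. On the barrier the forecaster named 11.0 kcal/mol, which is 1.6 kcal/mol too low. The step ends 2.1 kcal/mol above its start. The guess of 2.0 kcal/mol for the end minus the start came out 0.1 kcal/mol too low.

We turn next to the shape of the saddle point. The alkene starts turned across the bond from Co5 to H5 and has not fully lined up at the saddle point. We follow H5 onto C4 first. C4-H5 is 1.60 Å in the transition state and 1.16 Å in the second minimum. The guess for C4-H5 at the transition state, 1.70 Å, lay 0.10 Å too long. Then we watch what Co5 does with H5. Co5-H5 goes from 1.47 Å through 1.49 Å in the transition structure to 1.75 Å. On Co5-H5 at the saddle point the forecaster said 1.53 Å, which is 0.04 Å too long. The angle C3-Co5-H5 is 82° in the transition state. We also track the carbons on the metal. In the first minimum Co5-C4 is 2.03 Å, at the saddle point 2.06 Å, in the second minimum 2.20 Å. The drawing omits it, but at the end H5 and C4 are still held by Co5, an agostic contact. Co5-C3 runs from 2.03 Å at the saddle point to 1.95 Å in the second minimum. At the transition state C3-C4 stands at 1.42 Å; it is 1.40 Å in the first minimum and 1.50 Å in the second minimum. At the saddle point Co5-P1 reads 2.21 Å; it is 2.16 Å in the first minimum and 2.22 Å in the second minimum.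

Before we wipe the board, we note the terms of the calculation. All three points were treated with paired spins, as a singlet. Zero-point energy is not part of the electronic energies, and a hydrogen moves in this step. Forms with the ligands rearranged were not computed, and no other reactive group of the molecule was tried. Only this one step of the cycle was calculated. The drawing fixed which carbon ends on cobalt, and the calculation did not choose it.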